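At the reactant end of the path the two molecules are still unconnected. One is the nitrone `COC(=O)C[N+:4](=[CH2:2])[O-:6]`: N4 carries the formal positive charge, is double-bonded to the methylene carbon C2 and single-bonded to O6, which carries the formal negative charge, and its third substituent is a methylene group bearing the ester group. The other is the alkyne `COC[C:5]#[C:1]C`: C5 and C1 share the triple bond, C5 carries a methoxymethyl group and C1 a methyl group. The reaction as drawn is `COC(=O)C[N+:4](=[CH2:2])[O-:6].COC[C:5]#[C:1]C>>COC[C:5]1=[C:1](C)[O:6][N:4](CC(=O)OC)[CH2:2]1`.

As drawn, from left to right, this step is a 1,3-dipolar cycloaddition of a nitrone to an alkyne.

Two bonds form, C2-C5 and O6-C1. C2-N4 drops to a single bond. C5-C1, drawn triple in the alkyne, is drawn double in the product. That product, `COC[C:5]1=[C:1](C)[O:6][N:4](CC(=O)OC)[CH2:2]1`, holds a five-membered ring in which nitrogen and oxygen are neighbours; the ester-bearing substituent stays on N4, the methyl group stays on C1, and the methoxymethyl group stays on C5. The product is drawn with no formal charges. The drawings give the connectivity at the two ends; energies and distances along the path are matters for the calculation.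

The setting, unless another is named: electronic energy, B3LYP-D3(BJ)/def2-SVP, the gas phase, with a barrier measured from the complex of the two partners. By bond order is meant the Wiberg bond order in the IAO basis.

How far apart do C2 and C5 stand, and O6 and C1, on the climb? The point at 26% of the stretch of the path in which the bonds change has an electronic energy at B3LYP-D3(BJ)/def2-SVP in the gas phase of 12.8 kcal/mol above the complex of the two partners, with 2.43 Å for C2-C5 (bond order 0.15), 2.33 Å for O6-C1 (0.14).

Where does the transition state lie? The transition state is reached at 41% of the stretch of the path in which the bonds change.

How high does it stand? The climb comes out as a barrier of 14.8 kcal/mol above the complex of the two partners, in electronic energy at B3LYP-D3(BJ)/def2-SVP in the gas phase, with a barrier of 16.7 kcal/mol above the complex of the two partners, in electronic energy at ωB97M-V/def2-TZVP//B3LYP-D3(BJ)/def2-SVP in the gas phase beside it.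

How far have the bond changes come at that point? Judged by how far the bond changes have come at the transition state, 30% on average (under 40% early, over 60% late), the transition state is early; the per cent of the stretch says where it lies on the way, which is another measure. The path runs in one stage.

On the product side of the transition state, the pairs to look at are again C2 with C5 and O6 with C1. The point at 98% of the stretch of the path in which the bonds change has an electronic energy at B3LYP-D3(BJ)/def2-SVP in the gas phase of 29.5 kcal/mol below the complex of the two partners, with 1.57 Å for C2-C5 (bond order 0.95), 1.48 Å for O6-C1 (0.94). From the point at 98% of that stretch the energy has 13.6 kcal/mol yet to fall to the minimum at the product end of the path. The calculation gives a -43.1 kcal/mol reaction energy between the minima at the two ends of the path, in electronic energy at B3LYP-D3(BJ)/def2-SVP in the gas phase.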